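`C[C@:6]1(CC#N)[CH:7]=[CH:9][S:2]1`

S2-C6, S2-C9, C7-C6 and C9-C7 are the bonds to watch in `C[C@:6]1(CC#N)[CH:7]=[CH:9][S:2]1>>C/[C:6](CC#N)=[CH:7]\[CH:9]=[S:2]`. The step drawn here, read from left to right, is a four-electron ring opening of a 2H-thiete. Reactant: a four-membered ring of S2, C6, C7 and C9, with a double bond between C7 and C9. C6 is a stereocentre, bonded to S2, C7, a methyl group and a cyanomethyl group. C7 and C9 each carry one hydrogen. Product: an open chain ending in a thioaldehyde. S2-C6 breaks, and no new bond forms between separate atoms. C7-C6 rises to a double bond, C9-C7 drops to a single bond, and S2-C9 rises to a double bond. S2 is now terminal, bonded to C9 alone. The double bond at C6 is drawn with the methyl group cis to C9 and the cyanomethyl group trans to it, and C6 is no longer a stereocentre. Nothing was optimised in a solvent model: the gas-phase geometries are kept, and the energy in such a model is computed on them as they are; the level is B3LYP-D3(BJ)/def2-SVP throughout, and the kind of energy is electronic; the zero of every barrier is the reactant at its lowest located minimum. For this step a barrier of 26.2 kcal/mol in the gas phase stands beside one of 25.2 kcal/mol in a conductor-like polarizable continuum model of toluene, and the shift is -1.0 kcal/mol. Looking at all 106 counted steps of this class, a median shift of -0.6 kcal/mol is found, and a span of -1.1 kcal/mol to -0.1 kcal/mol for eight of ten; this step is one of the counted; it lies within that span. As for a further step of this class, take 0.6 kcal/mol off the value in the gas phase, and the result estimates that step's barrier in the conductor-like model of toluene, in most cases within 0.5 kcal/mol, the span's greatest distance from the median; the margin tells how well the one medium's barrier can stand in for the other's, nothing on the continuum model's accuracy; with 0.5 kcal/mol of margin on 0.6 kcal/mol, eight cases of ten share the sign of the shift, while its size runs from -1.1 kcal/mol to -0.1 kcal/mol: which way is settled, how far is not. Taking this step as the case, 26.2 kcal/mol less 0.6 kcal/mol is 25.6 kcal/mol; in the conductor-like model of toluene the calculation finds 25.2 kcal/mol, so that 0.4 kcal/mol lies between the two, inside the margin; the barrier in the gas phase, left as it is, lies 1.0 kcal/mol from the value computed in the conductor-like model of toluene.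

How often such an estimate holds was counted on some computed cases of the class; for further cases it may hold less often.

This step's gas-phase barrier is better taken from ωB97M-V/def2-TZVP, which on the same geometries gives 33.2 kcal/mol.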